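What has to change in `O(c1[c:1]c(CCc2ccc(cc2)NC(=O)CCc2ccccc2)cc(c1)O)C[CH:5]=[CH2:9]>>c1(ccc(cc1)CCc1[c:1]2c(OC[CH:5][CH2:9]2)cc(O)c1)NC(CCc1ccccc1)=O`? C9-C1 forms, and C9-C5 drops to a single bond. What happens here is a closure of a six-membered ring by an aryl radical at an allyl group.

Before any number, what surrounds the reacting atoms? C1 is a ring carbon with no hydrogen and no substituent, the radical centre as drawn. One neighbour of C1 carries the ether oxygen; the other carries the two-carbon chain to the second benzene ring. C9 is the terminal methylene of the allyl group, and C5 is its inner carbon, joined to the methylene on the ether oxygen. In the reactant, C9 and C1 are linked only through C5, that methylene, the oxygen and the ring carbon beside C1. In the product, C5 is the radical centre as drawn.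

Two things remain open. How close are C9 and C1 in the transition structure? And does C9-C5 there look like the double bond of the reactant or the single bond of the product? Only the geometries can tell. Across the three structures, the calculation gives C9-C5 at 1.32 Å at the start of the path, a C9-C5 distance of 1.35 Å at the saddle point and a C9-C5 distance of 1.48 Å at the path's end. For the atom pair C9 and C1, the optimised structures have C9-C1 measuring 2.34 Å in the transition structure, against a C9-C1 distance of 1.51 Å in the path's last minimum.

What remains to be known is the energy: how large is the barrier, and where does the step finish? Both energies and geometries were obtained with a neural network potential named OrbMol v2. Here, barriers start from the path's first minimum, as gas-phase electronic energy. The ring closure faces a barrier that comes to 6.7 kcal/mol. The step finishes with a -37.9 kcal/mol reaction energy between the minima at either end. The barrier comes from one initial conformer. The potential was trained to match ωB97M-V with def2-TZVPD.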